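In the ester `C[C:3](=[O:7])[O:8][C@@H:6](c1ccoc1)[CH3:4]`, the carbon C6 bears four different groups: the ester oxygen O8, the methyl carbon C4, a furan ring and one hydrogen. The furan has five ring atoms and is joined to C6 through a ring carbon one atom removed from the ring oxygen. C4 carries three hydrogens, one of them named H4. O8 links C6 to the carbonyl carbon C3, which is double-bonded to O7 and also bears a methyl group. The step as drawn is `C[C:3](=[O:7])[O:8][C@@H:6](c1ccoc1)[CH3:4]>>C[C:3]([OH:7])=[O:8].c1cc([CH:6]=[CH2:4])co1`. The step drawn here, read from left to right, is an ester pyrolysis (syn elimination of an acid from a carboxylic or carbonic ester).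

One molecule gives two: acetic acid `C[C:3](=[O:8])[OH:7]` and the vinyl furan `[CH2:4]=[CH:6]c1ccoc1`. One bond forms and two break. The new bond is H4-O7, which joins the hydrogen from the methyl group to the carbonyl oxygen of the ester. H4-C4 breaks at the methyl carbon, and C6-O8 breaks at the carbon that bears the furan. C4-C6 rises to a double bond. At C3, O8-C3 rises to a double bond and C3-O7 drops to a single bond. O7 is now the hydroxyl oxygen of the acid and O8 its carbonyl oxygen. C6 now bears the furan ring, one hydrogen and the double bond to C4, which bears two hydrogens, and the stereocentre at C6 is lost. The furan ring and the methyl group on C3 are drawn unchanged on both sides. At the saddle point the reacting atoms C3, O7, H4, C4, C6 and O8 form a ring of six atoms.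

Gas phase, electronic energies, barriers from the reactant at its lowest located minimum; the geometries come from B3LYP-D3(BJ)/def2-SVP. From B3LYP-D3(BJ)/def2-SVP to ωB97M-V/def2-TZVP this step's barrier goes from 42.4 kcal/mol to 48.4 kcal/mol: by +6.0 kcal/mol. In its class, 151 steps computed alike, the same change comes to +4.6 kcal/mol in the median and to between +3.5 kcal/mol and +6.4 kcal/mol in eight of ten: this step lies inside that span. Add the class's median to a barrier at B3LYP-D3(BJ)/def2-SVP: in eight of ten or more of these steps the sum lay within 1.8 kcal/mol of the barrier at ωB97M-V/def2-TZVP; on a next step of the class allow for as much. For this step too the sum came within the allowance: 47.0 kcal/mol, 1.4 kcal/mol from its barrier at ωB97M-V/def2-TZVP; taken as it is, the barrier at B3LYP-D3(BJ)/def2-SVP misses that at ωB97M-V/def2-TZVP by 6.0 kcal/mol; this step is one of the 151 steps counted.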